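Groups on and next to the reacting atoms, as drawn in `C/[CH:1]=[CH:6]\N.C=[CH:8][NH2:9]>>C=[CH:8][C@@H:6](N)[C@@H:1](C)[NH2:9]`: a methyl group on C1, an amino group on C6, a methylene end on C8, and two hydrogens on N9. A class here gathers steps in which the same bonds change; in this step a carbon-carbon bond forms, a carbon-nitrogen bond forms, a carbon-nitrogen bond breaks and a carbon-carbon double bond becomes a single bond; its fellow members are steps that start from two molecules, from a public data set, recomputed here. The sorting looks at the changing bonds and at which of them share an atom, at nothing beyond in the molecules; the members hold up to 10 non-hydrogen atoms.

One molecule, `C/[CH:1]=[CH:6]\N`, is a three-carbon chain with the double bond between C1 and C6; the amino group sits on the end carbon C6, and it stands on the same side of the double bond as the methyl group. The other molecule, `C=[CH:8][NH2:9]`, is a vinyl group carrying an amino group: C8 is the inner carbon of its double bond, and N9 is the nitrogen on C8. Each of C1, C6 and C8 carries one hydrogen.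

The bond N9-C8 breaks. C6-C8 forms, C1-N9 forms, and C6-C1 drops to a single bond. The reacting atoms are C1, C6, C8 and N9, and at the saddle point they form a ring of four atoms.

Two molecules give one open chain, `C=[CH:8][C@@H:6](N)[C@@H:1](C)[NH2:9]`. Its two amino groups stand on the neighbouring carbons C6 and C1. C6 now also bears the vinyl group through C8, which has C6 in place of N9. C1 now bears N9 beside its methyl group, and C1 and C6 are both stereocentres as drawn.

Measured from the separated molecules, the two barriers share one level, B3LYP-D3(BJ)/def2-SVP, which also gave geometries and harmonic frequencies; each gas counts as ideal, 1 atm, 298.15 K; in this class two molecules meet at the saddle point. Three terms lead from the electronic barrier to the free energy of activation: zero-point energy, thermal enthalpy, and minus the temperature times the entropy, each as a change. For this step the calculation gives 59.4 kcal/mol in electronic energy and 73.3 kcal/mol in free energy: its correction is +13.9 kcal/mol. +14.1 kcal/mol is the entropy term by itself: where two molecules moved and turned freely, one unit does so at the saddle point, and the rest has become vibration. 210 of this class's steps give a median correction of +14.1 kcal/mol; their middle four fifths span +12.6 kcal/mol to +15.5 kcal/mol; the step told here lies inside that range. A margin of 1.5 kcal/mol around the electronic barrier plus 14.1 kcal/mol took in at least four in five of these steps: keep it for a further step. Here: 59.4 kcal/mol plus 14.1 kcal/mol makes 73.5 kcal/mol, against 73.3 kcal/mol computed: 0.2 kcal/mol apart, inside the margin.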